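`C[C@:9]1([C:1](N)=[O:8])[NH:4][CH2:2]1>>[H]/[N:4]=[C:9](\C)[CH2:2][O+:8]=[C-:1]N` As drawn, the reactant is a three-membered ring of two carbons and one nitrogen; one ring carbon carries a methyl group and a primary amide group. In the product the ring is open, an imine stands in its place, and the amide oxygen is joined to the former ring methylene. C2-O8 forms, while C9-C1 and C2-N4 break.

The IAO charges on the labelled atoms, at B3LYP-D3(BJ)/def2-SVP, in e, each at the reactant end of the path, at the transition state and at the product end: C1 0.42, 0.38, -0.05; C9 0.07, 0.13, 0.19; N4 -0.43, -0.71, -0.43; C2 -0.16, -0.07, -0.05; O8 -0.50, -0.38, -0.31. N4 is the ring nitrogen, bonded to the methylene carbon, to the quaternary carbon and to one hydrogen, and N4 is more negative at the transition state than at either end of the path: by 0.28 e than at the reactant end, by 0.28 e than at the product end. O8 is the carbonyl oxygen of the amide group, drawn with a formal positive charge in the product, and the largest shift toward positive charge among the labelled atoms on the way to the transition state is O8's: 0.12 e.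

The Wiberg bond orders (IAO basis, at B3LYP-D3(BJ)/def2-SVP) of the bonds that change, again at the reactant end of the path, the transition state and the product end: C2-O8 0.02, 0.55, 0.93; C9-C1 0.93, 0.80, 0.01; C2-N4 0.99, 0.28, 0.03; C1-O8 1.70, 1.43, 1.21; C9-N4 0.95, 1.21, 1.94. C2-N4 joins the ring methylene to the ring nitrogen, C9-C1 joins the quaternary ring carbon to the amide carbon, and of the bonds that form or break, C2-N4, which breaks, has come furthest at the transition state, 73% of its change in bond order, and C9-C1, which breaks, least, 13%. A synchronicity of 1 would mean that the bonds that form or break (C2-O8, C9-C1 and C2-N4) have all gone through the same share of their change in bond order at the transition state; it is 0.64, and the bonds that only change their order are not counted in it. Reactant end of the path, transition state, product end: in that order, the sum of the Wiberg orders of the changing bonds that end at one atom: N4 (C2-N4 and C9-N4): 1.94, 1.49, 1.97, the transition state's the lowest of the three; O8 (C2-O8 and C1-O8): 1.72, 1.98, 2.14, the transition state's neither the lowest nor the highest of the three by as much as 0.10. Lowest at the transition state, by 0.10 or more against both ends, in 95, neither lowest nor highest by that much in 5, highest in 0: that is how the sum of the orders of an atom's changing bonds stands in every 100 labelled atoms, in the steps computed for this set as this one was, that have two or more such bonds and are more negative at the transition state than at either end of the path; N4 is among the 95 with the lowest sum at the transition state. The reacting atoms C1, O8, C2, N4 and C9 form a ring of five atoms at the transition state, and for this passage the calculation gives a barrier in electronic energy above the minimum at the reactant end of the path at ωB97M-V/def2-TZVP//B3LYP-D3(BJ)/def2-SVP in the gas phase that comes to 81.0 kcal/mol.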